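Can you take me through `[cH:1]1[cH:4][n:8][n:6][cH:10][n:3]1.CCC[CH:11]=[CH2:2]>>CCC[C@@H:11]1[C@@H:10]2[N:6]=[N:8][C@@H:4]([CH:1]=[N:3]2)[CH2:2]1` bond by bond, and tell me what barrier the step has?

The step drawn here, read from left to right, is a Diels-Alder reaction of an azine with an alkene.

Two bonds have to be made: C4-C2 and C10-C11. No bond breaks outright, and every other change is a change of bond order.

Take the two molecules in turn. The ring partner `[cH:1]1[cH:4][n:8][n:6][cH:10][n:3]1` is a triazine, a six-membered ring of three carbons and three nitrogens. Going round it from C1 you meet C4, N8, N6, C10 and N3, and then C1 again. N8 and N6 are neighbours, while N3 stands alone between C10 and C1. Each of the three ring carbons bears one hydrogen, and the ring carries no other substituent. C4 and C10 are the two reacting ring atoms, and two atoms lie between them on either path round the ring.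

The other partner, `[CH2:2]=[CH:11]CCC`, is a terminal alkene with its double bond between C2 and C11. C2 is a methylene end with two hydrogens; C11 bears one hydrogen and a propyl chain.

The methylene end C2 bonds to C4, and C11, with its propyl chain, bonds to C10. C2-C11 drops to a single bond. In the ring, C4-N8, N6-C10, C1-C4 and C10-N3 each drop to a single bond, while N8-N6 and C1-N3 each rise to a double bond. No hydrogen moves.

What is new in the product `CCC[C@H:11]1[CH2:2][C@@H:4]2[CH:1]=[N:3][C@H:10]1[N:6]=[N:8]2` is a two-carbon bridge, C2 and C11, spanning the former ring between C4 and C10, which are now bridgeheads of a bicyclic skeleton.

Both barriers count from the separated molecules, at B3LYP-D3(BJ)/def2-SVP in the gas phase, with geometries and harmonic frequencies of that level; in this class two molecules meet at the saddle point.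

Vibrations keep half a quantum each even at absolute zero: the zero-point energy; its change on the way to the saddle point goes into the barrier.

In electronic energy 15.7 kcal/mol, with zero-point energy 17.4 kcal/mol: this reaction's correction comes to +1.7 kcal/mol.

Over 223 counted reactions of the class: a median of +1.8 kcal/mol, +1.5 kcal/mol to +2.1 kcal/mol for four in five.

Among these reactions a correction of +1.8 kcal/mol brought the electronic barrier to the one with zero-point energy, within a margin of 0.3 kcal/mol, in at least four cases in five.

For this reaction the sum is 17.5 kcal/mol, the computed barrier 17.4 kcal/mol: a gap of 0.1 kcal/mol, inside the margin.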